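`C[c:5]1[n:6][n:7][cH:3][n:8][n:11]1.CCO[C:1](C)=[CH2:9]>>CCO[C@@:1]1(C)[C@@:5]2(C)[N:6]=[N:7][C@H:3]([N:8]=[N:11]2)[CH2:9]1`

`C[c:5]1[n:6][n:7][cH:3][n:8][n:11]1.C[C:1](C)=[CH2:9]>>C[C@:5]12[N:6]=[N:7][C@H:3]([N:8]=[N:11]1)[CH2:9][C:1]2(C)C`

The two reactions drawn here belong to one class: read from left to right, each is a Diels-Alder reaction of an azine with an alkene or allene.

The single change between the two structures lies on C1 of the alkene: the ethoxy member has an ethoxy group there, bound through its oxygen, and the methyl member has a methyl group in its place. That group sits directly on a reacting atom, one that gains a bond. In both alkenes C1 also carries a further methyl group and is double-bonded to C9, a methylene end. The azine is the same molecule in both members: a six-membered ring of four nitrogen atoms and two carbon atoms, in which C5 bears a methyl group and C3 a hydrogen. Two bonds form in each reaction, C5-C1 and C3-C9, and no bond is drawn as breaking. C1-C9 drops to a single bond. Within the azine ring, C5-N6, C5-N11, N7-C3 and N8-C3 drop to single bonds, while N6-N7 and N11-N8 rise to double bonds. Each product is bicyclic, with C3 and C5 as bridgeheads linked by three two-atom bridges: N6-N7, N11-N8 and C1-C9. C1 of the product holds an ethoxy and a methyl group in the ethoxy member and two methyl groups in the methyl member.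

The level and the medium stay the same throughout: B3LYP-D3(BJ)/def2-SVP, in the gas phase; both kinds of energy are computed on one set of geometries, optimised at B3LYP-D3(BJ)/def2-SVP, with the harmonic frequencies from there; the zero of both barriers is the separated molecules; no lower barrier is named where the two lie within 1.0 kcal/mol; the free energies are for 298.15 K, each molecule taken as an ideal gas at 1 atm; from two separated molecules a barrier in free energy also counts the free motion that is lost when the two move as one at the saddle point, which the electronic energy leaves out.

The barriers in electronic energy are 8.6 kcal/mol for the ethoxy member and 10.6 kcal/mol for the methyl member; the ethoxy member's is the lower by 2.0 kcal/mol.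

The ethoxy member's barrier stands at 24.5 kcal/mol and the methyl member's at 26.5 kcal/mol in free energy: the ethoxy member has the lower barrier, by 2.0 kcal/mol.

The change from electronic energy to free energy moves the ethoxy member's barrier by +15.9 kcal/mol and the methyl member's by +15.9 kcal/mol; the gap, the methyl member's barrier less the ethoxy member's, stays at +2.0 kcal/mol: unchanged to the tenth.

Taking the counted pairs of the class together, 319 pairs of 277 reactions, the median size of a barrier's move is 15.9 kcal/mol, that of a gap's move 0.6 kcal/mol; 1.1 kcal/mol or less is the move of eight gaps in ten; of the 193 pairs with a called gap in electronic energy the order is the same in free energy for 157, the other way round for none and too close to call for 36; the class's count takes in this pair too.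

As for a further pair of this class, the gap in electronic energy stands for the gap in free energy, give or take 1.1 kcal/mol in eight cases of ten; against a gap's 0.6 kcal/mol, a barrier's own median move is 15.9 kcal/mol: twice as much or more; none of these numbers says how accurate the harmonic treatment is.

This pair's gap moves by 0.0 kcal/mol, within the allowance of 1.1 kcal/mol; and the order stands: the lower barrier is the ethoxy member's in electronic energy and in free energy.

How often such an estimate holds was counted on some computed cases of the class; for further cases it may hold less often.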